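`C[N:4]1CCc2cc(OCCC3CCCCC3)ccc2C1.C[CH2:6][Br:1]`

N4-C6 and C6-Br1 are the two bonds that change in `C[N:4]1CCc2cc(OCCC3CCCCC3)ccc2C1.C[CH2:6][Br:1]>>C[N@+:4]1([CH2:6]C)CCc2cc(OCCC3CCCCC3)ccc2C1.[Br-:1]`. N4-C6 forms and C6-Br1 breaks. Read left to right, it is a substitution of halide by a tertiary amine. OrbMol v2, a neural network potential, gave the structures and energies.

What surrounds N4? In `CN1CCc2cc(OCCC3CCCCC3)ccc2C1` it is a ring nitrogen, and its three neighbours are a methyl group and two ring methylene carbons. That ring has six members and is fused to a benzene ring. The benzene ring carries an ether oxygen, and a two-carbon chain runs from that oxygen to a cyclohexane ring.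

What surrounds C6? In `C[CH2:6][Br:1]` it is a methylene carbon that bears Br1, a methyl group and two hydrogens. In the product `C[CH2:6][N@@+:4]1(C)CCc2cc(OCCC3CCCCC3)ccc2C1`, N4 has four carbon neighbours and a positive formal charge, and Br1 stands alone as `[Br-]`.

Three things stay open from the drawings alone: what do the two bonds look like at the saddle point, which partner gives up charge, and how high is the barrier?

How long are the two bonds at the saddle point? The optimised structure has lengths of 2.03 Å for N4-C6 and 2.53 Å for C6-Br1 at the transition state. Beside these stand C6-Br1 at 1.96 Å at the reactant end of the path and N4-C6 at 1.52 Å at the product end of the path.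

What do those lengths amount to as bonds? Here charges and Wiberg bond orders are those of GFN2-xTB. The computed structure has N4-C6 with a bond order of 0.33 at the transition state and C6-Br1 with a bond order of 0.53.

Which partner gives electrons to the other? The substrate has given up charge at the transition state, and the bromoethane has taken up charge at the transition state.

How high does the step reach? Gas-phase electronic energy is meant, and barriers count from the complex of the two partners, where nothing else is named. The two partners face a barrier that comes to 30.0 kcal/mol. Only one starting conformer was followed. The potential was fitted to ωB97M-V/def2-TZVPD.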